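In `C=C/[CH:2]=[N+:4](\C)[CH2-:8]`, C2 carries a vinyl group and is double-bonded to N4, which bears the formal positive charge and a methyl group. N4 is also joined to C8, a methylene end with the formal negative charge, so C2, N4 and C8 make up a three-atom chain with a carbon at each end. In `C/[CH:3]=[CH:6]\CC#N`, C3 carries a methyl group and C6 a cyanomethyl group, the two drawn on the same side of the double bond between C3 and C6. The cyano group stands one carbon away from C6, and the vinyl group sits directly on C2. Both of these groups are drawn unchanged on the right-hand side of the reaction, `C=C/[CH:2]=[N+:4](\C)[CH2-:8].C/[CH:3]=[CH:6]\CC#N>>C=C[C@@H:2]1[N:4](C)[CH2:8][C@H:3](C)[C@@H:6]1CC#N`.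

The step drawn here, read from left to right, is a 1,3-dipolar cycloaddition of an azomethine ylide to an alkene.

Two bonds form, C2-C6 and C8-C3. The drawing fixes the pairing: C2, with its vinyl group, meets C6, with its cyanomethyl group, and the methylene end C8 meets C3, with its methyl group. C2-N4 drops to a single bond, and C6-C3 drops to a single bond. The drawn product has a ring of five atoms, C2, N4, C8, C3 and C6, with no formal charges left, and N4 keeps its methyl group. C2, C3 and C6 are all drawn with a defined configuration.

For all that comes next, unless something else is named, barriers are counted from the complex of the two partners and given in electronic energy, in the gas phase, at B3LYP-D3(BJ)/def2-SVP. As for the bonds, charges are IAO charges and bond orders are Wiberg bond orders in the IAO basis. The atom pairs to watch are C2 with C6 and C8 with C3. At 24% of the stretch of the path in which the bonds change, the electronic energy at B3LYP-D3(BJ)/def2-SVP in the gas phase is 4.6 kcal/mol above the complex of the two partners, with C2-C6 at 2.65 Å (bond order 0.14), C8-C3 at 2.45 Å (0.20).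

Where does the transition state lie? The transition state comes at 36% of the stretch of the path in which the bonds change.

How far have the two forming bonds come at that saddle point? At the transition state the two forming bonds stand, on average, at 27% of their change in bond order; under 40% counts as early and over 60% as late, so it is early; the per cent of the stretch measures something else, the place on the way.

How high does the saddle point stand? The calculation gives a barrier of 5.5 kcal/mol at B3LYP-D3(BJ)/def2-SVP in the gas phase, in electronic energy, above the complex of the two partners. Alongside it stands a barrier of 6.9 kcal/mol at ωB97M-V/def2-TZVP//B3LYP-D3(BJ)/def2-SVP in the gas phase, in electronic energy, above the complex of the two partners.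

Along the path the bonds change in one stage. The distances to read next are again those of C2-C6 and C8-C3. At 97% of the stretch of the path in which the bonds change, the electronic energy at B3LYP-D3(BJ)/def2-SVP in the gas phase is 31.5 kcal/mol below the complex of the two partners, with C2-C6 at 1.82 Å (bond order 0.84), C8-C3 at 1.58 Å (0.95). The point at 97% of that stretch is not the path's end: its energy stands 10.2 kcal/mol above the minimum at the product end of the path. The step as a whole has a reaction energy of -41.7 kcal/mol at B3LYP-D3(BJ)/def2-SVP in the gas phase, in electronic energy, between the minima at the two ends of the path. For steps of this kind the more reliable ωB97M-V/def2-TZVP puts the reaction energy about 9 kcal/mol lower than B3LYP-D3(BJ)/def2-SVP does, which would make it about -51 kcal/mol for this step.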